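What could the forecaster see? It had the drawn structures, the bonds that change, the level, the medium and the question asked, and it had no number of the calculation. So what do the structures themselves offer? The reaction as drawn is `COC(=O)[N:5]=[N+:1]=[N-:3].CCC(=O)/[CH:6]=[CH:2]/C>>CCC(=O)[C@@H:6]1[N:5](C(=O)OC)[N:1]=[N:3][C@H:2]1C`.

As drawn, from left to right, this step is a 1,3-dipolar cycloaddition of an azide to an alkene.

Partner A is `COC(=O)[N:5]=[N+:1]=[N-:3]`, which bears N1, N3 and N5, and partner B is `C/[CH:2]=[CH:6]/C(=O)CC`, which bears C2 and C6. N5 carries the ester group and N3 is the open end of the nitrogen chain. C2 carries the methyl group and C6 the ketone group. Two bonds form, N5-C6 and N3-C2, and the product holds a ring of five atoms.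

How high should the barrier be from that alone? The forecaster reasoned that the ester group would drain electron density from the azide. It thought that the double bond of partner B would be electron-poor as well, so that neither pairing of orbitals should be strongly favoured. The forecaster concluded that the barrier would not be a low one.

And the two distances? The forecaster mistakenly expected N3 to hold the largest coefficient in the filled orbital of the azide (that coefficient lies on the substituted nitrogen, N5), and so inferred that N3-C2 should be the shorter distance. It reasoned that the ester group on N5 and the ketone group on C6 would hold N5-C6 back. The forecaster thought that the methyl group on C2 would discourage a very tight approach, so that both distances should stay those of partly formed bonds. What of the place of the transition state on the path? The forecaster reasoned that long new bonds and a ring only partly developed would put it near the middle.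

The first thing to establish is whether a single saddle point connects the two ends. The optimised structure has a single imaginary frequency of 321i cm-1. Along the path the bonds change in one stage. In that mode, how is the motion shared? N5-C6 makes up 32% of the stretching of the two forming bonds in the imaginary mode, and N3-C2 makes up 68% of the stretching of the two forming bonds in the imaginary mode.

Now the distances themselves. The saddle point has an N5-C6 distance of 2.17 Å at the transition state. The forecast of 2.32 Å for N5-C6 is 0.15 Å longer than the calculated value and counts as a hit. The other new bond comes in with an N3-C2 distance of 2.04 Å. The forecast of 2.15 Å for N3-C2 is 0.11 Å longer than the calculated value and counts as a hit. What is the yardstick for these? The finished ring has an N5-C6 distance of 1.46 Å at the product end of the path and an N3-C2 distance of 1.49 Å.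

Distances alone leave open how far the bonding has come, and that needs a definition: by bond order is meant the Wiberg bond order in the IAO basis, by charge the IAO charge, at B3LYP-D3(BJ)/def2-SVP. The new bonds stand at a bond order of 0.29 for N5-C6 at the transition state and a bond order of 0.41 for N3-C2. Inside the partners the calculation finds a bond order of 1.35 for N5-N1, a bond order of 1.46 for C6-C2 and a bond order of 2.10 for N1-N3. N5-C6 has made 31% of its change in bond order, and N3-C2 has made 42% of its change in bond order. On average the two forming bonds stand at 36% of their change in bond order. The blind forecast that the transition state would be central does not hold: the transition state is early.

That leaves the energies, and they need a convention: unless the sentence names something else, read every energy as electronic energy at ωB97M-V/def2-TZVP on geometries from B3LYP-D3(BJ)/def2-SVP in the gas phase and every barrier as measured from the complex of the two partners. What does it cost to distort the partners into this geometry, and what comes back from their contact? The 26.2 kcal/mol of electronic energy to distort partner A, the 7.7 kcal/mol of electronic energy to distort partner B and the electronic interaction energy of -21.3 kcal/mol between them add up to the barrier of 12.6 kcal/mol in electronic energy above the separated molecules at B3LYP-D3(BJ)/def2-SVP in the gas phase. Where does the path end? The two minima are separated by a reaction energy of -23.6 kcal/mol at ωB97M-V/def2-TZVP//B3LYP-D3(BJ)/def2-SVP in the gas phase, in electronic energy, between the minima at the two ends of the path. How much does the height depend on the method? One check gives a 21.3 kcal/mol barrier at B3LYP/6-31G(d)//B3LYP-D3(BJ)/def2-SVP in the gas phase, in electronic energy, above the complex of the two partners. A second gives a 25.9 kcal/mol barrier at ωB97X-D/6-311+G(d,p)//B3LYP-D3(BJ)/def2-SVP in the gas phase, in electronic energy, above the complex of the two partners. The reference treatment gives a 26.7 kcal/mol barrier at ωB97M-V/def2-TZVP//B3LYP-D3(BJ)/def2-SVP in the gas phase, in electronic energy, above the complex of the two partners. The blind forecast of 21.0 kcal/mol for the barrier in electronic energy above the complex of the two partners at ωB97M-V/def2-TZVP//B3LYP-D3(BJ)/def2-SVP in the gas phase lies 5.7 kcal/mol under the calculated value.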